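A: What forms and breaks in `[CoH:4]<-1(<-[CH:6](Cn2c(n(C)c3c([nH]c(-c4ccccc4)n3)c2=O)=O)=[CH2:1]1)(<-[C-]#[O+])(<-[C-:2]#[O+])<-[P:5](c1ccccc1)(c1ccccc1)c1ccccc1>>[Co:4](<-[P:5](c1ccccc1)(c1ccccc1)c1ccccc1)([CH2:1][CH2:6]Cn1c(=O)c2c(n(c1=O)C)nc([nH]2)-c1ccccc1)(<-[C-:2]#[O+])<-[C-]#[O+]`, the alkene complex of a cobalt hydride?

B: C6-H4 forms while Co4-H4 and Co4-C6 turn into an agostic contact. The change drawn is an insertion of an alkene into a cobalt-hydrogen bond that gives the linear alkyl.

A: How do I read the drawing?

B: Arrows mark atoms through which ligands lend electrons to the metal, and arrows from neighbouring carbons stand for one side-on hold. C1 is the bare methylene end of the alkene, and C6 carries a methylene tether to a phenyl-bearing xanthine ring system.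

A: What sits on the metal?

B: The ligands on Co4 at the start include triphenylphosphine and two carbon monoxide ligands. The alkene starts lined up with the bond from Co4 to H4. On Co4, P5 starts opposite H4, and at the end it still stands opposite H4.

A: And what does the drawing leave out?

B: At the end H4 and C6 are held by Co4 in an agostic contact that is not drawn. The source of the energies and structures is a neural network potential, OrbMol v2; OrbMol v2 approximates ωB97M-V/def2-TZVPD, and a small network taught at this level on like steps corrected geometries and energies alike.

A: What did the forecaster make of this step?

B: The forecaster was given the structures, the type of step, the method and a remark on the start, and no number. The forecaster reasoned that no rotation of the alkene had to be paid for in the barrier. It judged that the strong donor P5 enriched the hydride and weakened its bond to cobalt, while the carbonyls withdrew electrons and left the alkene only loosely held. It expected strain near the metal to ease as H4 moved to the substituted C6 and the unhindered C1 stayed on cobalt. It reasoned that hydrogen migrates easily on a first-row metal, its spherical orbital bonding in both directions at once. It also judged that the unsaturated product, with only a possible agostic contact to offset the lost alkene, was not strongly downhill, and it settled on a small barrier. For the saddle point it expected Co4, H4 and C6 to share one arrangement, with Co4-H4 only modestly stretched and H4 still far from C6.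

A: What did the calculation give for the energies?

B: The zero is the starting minimum, with gas-phase electronic energy. It gives a 2.7 kcal/mol barrier. One initial conformer lies behind the barrier. On the barrier the forecaster gave 8.0 kcal/mol, which is 5.3 kcal/mol too high. End minus start is -0.7 kcal/mol, too little to call one the lower. In one direction, forward or back, the barrier lies near the error of the method. Zero-point energy is not part of the electronic energies, while a hydrogen moves in this step.

A: And the moving hydrogen?

B: C6-H4 moves from 1.64 Å at the saddle point to 1.24 Å at the end. The guess of 1.70 Å for C6-H4 at the saddle point came out 0.06 Å too long. Co4-H4 reads 1.49 Å at the saddle, against 1.47 Å at the start and 1.61 Å at the end. The guess for Co4-H4 at the saddle, 1.53 Å, proved 0.04 Å too long. The angle Co4-H4-C6 is 85° at the saddle point.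

A: What do the other bonds read?

B: Co4-C6 reads 2.13 Å at the saddle, against 2.20 Å at the start and 2.14 Å at the end. Co4-C1 is 2.07 Å at the saddle point and 1.98 Å at the end. C6-C1 passes from 1.37 Å at the start to 1.40 Å in the transition structure and to 1.47 Å at the end. Co4-P5 is 2.20 Å at the start, 2.18 Å at the transition state and 2.14 Å at the end. Co4-C2 measures 1.80 Å at the saddle, against 1.77 Å at the start and 1.82 Å at the end.

A: What was held fixed?

B: The complex was computed as a singlet at all three points. One arrangement of the ligands was computed. No other reactive group of the molecule was tried. Just this step of the cycle was computed. The drawing fixed which carbon ends on cobalt, and the calculation did not choose it.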